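Look at the starting structure, `N[N:2]([N:6]=[O:7])[CH:4]=O`, before anything else. N2 is the centre of it and carries three groups: an amino group, the formyl carbon C4 with its own oxygen, and the nitroso group, in which N6 is drawn with a double bond to O7. Now read the product, `N/[N:2]=[N+:6](\[O-:7])[CH:4]=O`. Where has the formyl group gone? It sits on N6. N2 keeps its amino group and is now drawn with a double bond to N6, N6 bears a formal positive charge, and O7 bears a formal negative charge.

What must happen to the bonds, then? The N2-C4 bond breaks, and the C4-N6 bond forms. The N6-O7 bond drops to a single bond. The formyl group moves from one nitrogen to its neighbour, so at the saddle point the reacting atoms N2, C4 and N6 form a ring of three atoms.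

That much you can read from the drawings. How high is the climb over such a saddle point? And how much does the number move when you keep the optimised geometries and change only the level at which the energy is evaluated? To ask that properly you need a convention: the level is B3LYP-D3(BJ)/def2-SVP in the gas phase and the energies are given in electronic energy, unless something else is named; a barrier is counted from the minimum at the reactant end of the path. The saddle point and the minima on both sides were optimised there, and every other level is a single point on those geometries.

Take the shifts one by one, starting with the level closest in name. What does the dispersion term do here? The calculation gives a direct answer: at B3LYP-D3(BJ)/def2-SVP, in electronic energy, the D3(BJ) dispersion term moves the barrier, counted from the minimum at the reactant end of the path, by 0.4 kcal/mol, which counts as about the same. Next you change to another level with another basis set, and the calculation finds that, set against B3LYP-D3(BJ)/def2-SVP, M06-2X/def2-TZVP//B3LYP-D3(BJ)/def2-SVP moves the barrier, counted from the minimum at the reactant end of the path, by 0.9 kcal/mol, which counts as about the same, both in electronic energy in the gas phase. One further level remains, and here the calculation finds that, set against B3LYP-D3(BJ)/def2-SVP, ωB97M-V/def2-TZVP//B3LYP-D3(BJ)/def2-SVP moves the barrier, counted from the minimum at the reactant end of the path, by 0.3 kcal/mol, which counts as about the same, both in electronic energy in the gas phase.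

Now you can put the barriers themselves side by side. According to the calculations, on the geometries optimised at B3LYP-D3(BJ)/def2-SVP, the saddle point's and those of the minima on both sides, the barrier in electronic energy above the minimum at the reactant end of the path in the gas phase comes to 39.9 kcal/mol at B3LYP-D3(BJ)/def2-SVP, 39.5 kcal/mol at B3LYP/def2-SVP, 40.8 kcal/mol at M06-2X/def2-TZVP and 40.2 kcal/mol at ωB97M-V/def2-TZVP.

What about the two ends of the path? At the geometry's own level the calculation gives a reaction energy of 5.1 kcal/mol in electronic energy between the minima at the two ends of the path at B3LYP-D3(BJ)/def2-SVP in the gas phase. With the dispersion term left out it gives a reaction energy of 4.8 kcal/mol in electronic energy between the minima at the two ends of the path at B3LYP/def2-SVP//B3LYP-D3(BJ)/def2-SVP in the gas phase. The next level in our order yields a reaction energy of 6.9 kcal/mol in electronic energy between the minima at the two ends of the path at M06-2X/def2-TZVP//B3LYP-D3(BJ)/def2-SVP in the gas phase. The remaining level yields a reaction energy of 6.9 kcal/mol in electronic energy between the minima at the two ends of the path at ωB97M-V/def2-TZVP//B3LYP-D3(BJ)/def2-SVP in the gas phase.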